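Two bonds have to be made in `C=C[C:7](C(=O)OC)=[N+:6]=[N-:4].FC(F)[C:1]#[CH:9]>>C=C[C@:7]1(C(=O)OC)[N:6]=[N:4][C:1](C(F)F)=[CH:9]1`: C7-C9 and N4-C1. No bond is lost outright: C7-N6 drops to a single bond, and C9-C1, triple in the alkyne, is drawn double in the product. C7 carries the vinyl group and the ester group, C1 carries the difluoromethyl group, and the new bonds close a ring of five atoms, C7, N6, N4, C1 and C9. As drawn, from left to right, this step is a 1,3-dipolar cycloaddition of a diazo compound to an alkyne.

The saddle point and the minima on both sides were optimised at B3LYP-D3(BJ)/def2-SVP, and each other level named below is a single point on those geometries. At the saddle point the reacting atoms form a ring of five atoms, and the carbonyl group on C7 is s-trans. How high is the barrier on the way to this ring, and what number does each level attach to it? Here the level is B3LYP-D3(BJ)/def2-SVP in the gas phase, energies are told in electronic energy and a barrier is measured from the separated molecules, save where something else is named. The geometry's own level yields a barrier that comes to 13.4 kcal/mol above the separated molecules, in electronic energy at B3LYP-D3(BJ)/def2-SVP in the gas phase. The single point that changes the basis set alone gives a barrier that comes to 16.3 kcal/mol above the separated molecules, in electronic energy at B3LYP-D3(BJ)/def2-TZVP//B3LYP-D3(BJ)/def2-SVP in the gas phase. On that same basis set, a change of functional gives a barrier that comes to 14.8 kcal/mol above the separated molecules, in electronic energy at PBE0-D3(BJ)/def2-TZVP//B3LYP-D3(BJ)/def2-SVP in the gas phase. The next level on that basis set has a barrier that comes to 19.8 kcal/mol above the separated molecules, in electronic energy at ωB97X-D/def2-TZVP//B3LYP-D3(BJ)/def2-SVP in the gas phase. The one after it has a barrier that comes to 16.9 kcal/mol above the separated molecules, in electronic energy at ωB97M-V/def2-TZVP//B3LYP-D3(BJ)/def2-SVP in the gas phase. The remaining level, with a basis set of its own, gives a barrier that comes to 15.5 kcal/mol above the separated molecules, in electronic energy at M06-2X/6-31G(d)//B3LYP-D3(BJ)/def2-SVP in the gas phase.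

What of the two ends of the step, the separated molecules and the finished ring? The geometry's own level yields a reaction energy that comes to -42.0 kcal/mol between the separate, relaxed molecules of the two sides, in electronic energy at B3LYP-D3(BJ)/def2-SVP in the gas phase. The single point that changes the basis set alone gives a reaction energy that comes to -36.1 kcal/mol between the separate, relaxed molecules of the two sides, in electronic energy at B3LYP-D3(BJ)/def2-TZVP//B3LYP-D3(BJ)/def2-SVP in the gas phase. In the same order of levels, the calculation then has a reaction energy that comes to -46.1 kcal/mol between the separate, relaxed molecules of the two sides, in electronic energy at PBE0-D3(BJ)/def2-TZVP//B3LYP-D3(BJ)/def2-SVP in the gas phase. Next comes a reaction energy that comes to -42.7 kcal/mol between the separate, relaxed molecules of the two sides, in electronic energy at ωB97X-D/def2-TZVP//B3LYP-D3(BJ)/def2-SVP in the gas phase. After it stands a reaction energy that comes to -45.6 kcal/mol between the separate, relaxed molecules of the two sides, in electronic energy at ωB97M-V/def2-TZVP//B3LYP-D3(BJ)/def2-SVP in the gas phase. The remaining level gives a reaction energy that comes to -47.6 kcal/mol between the separate, relaxed molecules of the two sides, in electronic energy at M06-2X/6-31G(d)//B3LYP-D3(BJ)/def2-SVP in the gas phase.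

How far does each single point lie from the barrier of the geometry's own level? Taking the levels in the same order, set against B3LYP-D3(BJ)/def2-SVP, B3LYP-D3(BJ)/def2-TZVP//B3LYP-D3(BJ)/def2-SVP raises the barrier, counted from the separated molecules, by 2.9 kcal/mol; both barriers are in electronic energy in the gas phase. Next, set against B3LYP-D3(BJ)/def2-SVP, PBE0-D3(BJ)/def2-TZVP//B3LYP-D3(BJ)/def2-SVP raises the barrier, counted from the separated molecules, by 1.4 kcal/mol; both barriers are in electronic energy in the gas phase. For the third single point, set against B3LYP-D3(BJ)/def2-SVP, ωB97X-D/def2-TZVP//B3LYP-D3(BJ)/def2-SVP raises the barrier, counted from the separated molecules, by 6.4 kcal/mol; both barriers are in electronic energy in the gas phase. For the fourth, set against B3LYP-D3(BJ)/def2-SVP, ωB97M-V/def2-TZVP//B3LYP-D3(BJ)/def2-SVP raises the barrier, counted from the separated molecules, by 3.5 kcal/mol; both barriers are in electronic energy in the gas phase. Finally, set against B3LYP-D3(BJ)/def2-SVP, M06-2X/6-31G(d)//B3LYP-D3(BJ)/def2-SVP raises the barrier, counted from the separated molecules, by 2.1 kcal/mol; both barriers are in electronic energy in the gas phase.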